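Which groups sit on the reacting atoms? Take the left side of `CC[C:5](=[O:6])/[CH:7]=[C:3](/C)[O:2][C:4](=O)c1ccccn1>>CC/[C:5]([O:6][C:4](=O)c1ccccn1)=[CH:7]/[C:3](C)=[O:2]`. C5 is a ketone carbon: it carries an ethyl group and a double bond to O6. Next to it stands C7, which bears one hydrogen and a double bond to C3. C3 carries a methyl group and O2. O2 is bonded on to C4, the carbonyl carbon of an ester, and C4 bears a pyridine ring, attached through the ring carbon next to the nitrogen. The left side is an enol ester, and a ketone is joined directly to its carbon-carbon double bond.

What changes on the way to the right side? The acyl group, C4 with its ring and its own carbonyl oxygen, moves from O2 to O6. O6-C4 forms and O2-C4 breaks. One bond forms and one breaks, both at C4. Along the chain, C5-C7 rises to a double bond, C3-O2 rises to a double bond, O6-C5 drops to a single bond and C7-C3 drops to a single bond.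

What does the right side look like then? The chain O6, C5, C7, C3, O2 has five atoms on both sides, with an oxygen at each end. On the right, C3 is the ketone carbon, still with its methyl group, and O6 is the ester oxygen, on C5 with its ethyl group. The two sides are isomers, and neither bears a formal charge. The ethyl group, the methyl group and the pyridine ring keep all their bonds.

How high is the barrier to this acyl transfer?

Each number in a solvent rests on single points at the gas-phase geometries, in electronic energy at B3LYP-D3(BJ)/def2-SVP, and is set against the gas phase; the barrier is counted from the minimum at the reactant end of the path; up to 0.5 kcal/mol counts as about the same. The calculation gives the transfer a barrier of 13.5 kcal/mol in the gas phase. In the conductor-like model acetonitrile raises the barrier by 0.1 kcal/mol and toluene raises it by 0.1 kcal/mol: both count as about the same as in the gas phase. In SMD acetonitrile lowers the barrier by 0.1 kcal/mol and toluene lowers it by 0.2 kcal/mol: both count as about the same as in the gas phase. Which of the two continuum models is used, the conductor-like one or SMD, moves the barrier by no more than 0.5 kcal/mol for either solvent.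

Charges are IAO charges. The labelled atoms are the two oxygens O2 and O6, the acyl carbon C4 and the chain carbons C3, C7 and C5 as drawn: O6-C4 forms, O2-C4 breaks, C5-C7 and C3-O2 rise to double bonds, and O6-C5 and C7-C3 drop to single bonds. At the transition state the labelled atoms bear 0.11 e more charge, signs aside, than at the reactant end of the path. Of every 100 steps computed alike whose labelled atoms bear over 0.10 e more charge, signs aside, at the transition state, acetonitrile in the conductor-like model lowers the barrier in 64, leaves it about the same in 20 and raises it in 16: this step is one of the 20 with about the same barrier; in SMD acetonitrile leaves this step's barrier about the same.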